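In `[H]/N=C(/O)[CH2:2][CH:9](C=O)[NH2:4]>>O=C[C-:9]=[NH2+:4].[H]/N=C(/O)[CH3:2]`, which bonds have to be made and broken, and how far does the barrier of such a step depend on the kind of calculation?

In this step a carbon-hydrogen bond forms, a carbon-carbon bond breaks, a carbon-hydrogen bond breaks and a carbon-nitrogen single bond becomes a double bond; the steps of its class, steps that start from one molecule, taken from two public data sets and computed anew, all share this pattern of bonds between the same elements. In the steps of one class the same bonds change and the same ones share an atom; the members have at most 10 non-hydrogen atoms. By their labels, C2-H9 is the bond to be made, C9-H9 and C9-C2 are the two bonds to be broken, and C9-N4 rises to a double bond. The reactant `[H]/N=C(/O)[CH2:2][CH:9]([NH2:4])C=O` is an open chain of four carbons. At one end stands a carbon that bears a hydroxyl group and a double bond to a nitrogen carrying one hydrogen. Next to that carbon lies C2, a methylene carbon, and C2 is joined to C9. Besides C2, the atom C9 bears H9, the amino group with N4, and a formyl group. H9 is the atom that changes partners: it starts on C9 and ends on C2. With C9-C2 broken, the chain is split into two molecules. In `[H]/N=C(\[CH3:2])O`, C2 is a methyl carbon, and H9 is its third hydrogen. In `[NH2+:4]=[C-:9]C=O`, C9 bears no hydrogen and has a formal negative charge, while N4 has two hydrogens and a formal positive charge.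

The geometries come from B3LYP-D3(BJ)/def2-SVP; the barriers, electronic energies in the gas phase, count from the minimum at the reactant end of the path. The barrier of this step: 61.5 kcal/mol at B3LYP-D3(BJ)/def2-SVP; 70.1 kcal/mol at ωB97M-V/def2-TZVP; the move, +8.6 kcal/mol. That move has a median of +5.3 kcal/mol in its class (94 steps computed alike) and runs from +0.8 kcal/mol to +9.3 kcal/mol in eight of ten: this step lies inside that span. To estimate the barrier at ωB97M-V/def2-TZVP of a next step computed alike, take its barrier at B3LYP-D3(BJ)/def2-SVP, add the median of the class and keep 4.5 kcal/mol as allowance; eight of ten or more of the counted steps lay inside. Two distances for this step: 8.6 kcal/mol between its barriers at B3LYP-D3(BJ)/def2-SVP and at ωB97M-V/def2-TZVP as they stand, 3.3 kcal/mol once the median is added (66.8 kcal/mol): the latter is within the allowance. This step belongs to the 94 steps counted.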